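What bonds change in the step `CC[C:4](C)=[C:5]=O.C1[CH:6]=[CH:7]1>>CC[C@@:4]1(C)[C:5](=O)[C@@H:6]2C[C@H:7]12`, and how high is its barrier?

C4-C7 and C5-C6 have to be made, and C4-C5 and C6-C7 each drops to a single bond. As drawn, from left to right, this step is a [2+2] cycloaddition of a ketene with an alkene to a cyclobutanone.

The ketene `CC[C:4](C)=[C:5]=O` has a chain of three atoms, C4, C5 and the oxygen, joined by two double bonds. C4 stands at the carbon end of that chain and carries an ethyl group and a methyl group, with no hydrogen on it. C5 is the central atom of the chain and is bonded to C4 and the oxygen alone. The alkene `C1[CH:6]=[CH:7]1` is a cyclopropene: a three-membered ring of C6, C7 and a methylene carbon, with the ring's double bond between C6 and C7. Each of C6 and C7 carries one hydrogen and is bonded to the methylene carbon. The carbon-oxygen double bond at C5 remains in the step, as do the two bonds from C6 and C7 to the methylene carbon.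

The product `CC[C@@:4]1(C)[C:5](=O)[C@@H:6]2C[C@H:7]12` has a new four-membered ring of C4, C5, C6 and C7, and this ring shares C6-C7 with the three-membered ring. C4 now bears the ethyl group, the methyl group, C5 and C7. C5 is a ketone carbon bonded to C4, C6 and the oxygen. C6 and C7 each bear one hydrogen, the methylene carbon and two ring neighbours. The product as drawn has defined stereocentres at C4, C6 and C7.

Geometries from B3LYP-D3(BJ)/def2-SVP; on them electronic energies in the gas phase, barriers from the separated molecules. 14.3 kcal/mol at B3LYP-D3(BJ)/def2-SVP, 16.9 kcal/mol at B3LYP-D3(BJ)/def2-TZVP: this step's barrier moves by +2.6 kcal/mol between the two. The class's own record, 87 steps computed alike: a median move of +2.9 kcal/mol, eight of ten from +2.0 kcal/mol to +4.0 kcal/mol: this step lies inside that span. A next step of this class computed alike: its barrier at B3LYP-D3(BJ)/def2-SVP plus the class's median, give or take 1.1 kcal/mol, is what to expect at B3LYP-D3(BJ)/def2-TZVP: it held in eight of ten or more of these steps. For this step the sum is 17.2 kcal/mol and the barrier at B3LYP-D3(BJ)/def2-TZVP 16.9 kcal/mol: 0.3 kcal/mol apart, within the allowance; with nothing added the two barriers lie 2.6 kcal/mol apart; this step is one of the 87 steps counted.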